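How much of the new ring exists at the saddle point of this step? The step is `N#C[C:2]([CH:7]=[CH2:1])=[CH2:5].C[C:9](C1CC1)=[S:8]>>C[C@:9]1(C2CC2)[CH2:1][CH:7]=[C:2](C#N)[CH2:5][S:8]1`. The step drawn here, read from left to right, is a hetero-Diels-Alder reaction of a diene with a thiocarbonyl compound. Partner A is `[CH2:1]=[CH:7][C:2](=[CH2:5])C#N`, which bears C1, C2, C5 and C7, and partner B is `C[C:9](=[S:8])C1CC1`, which bears S8 and C9. C1 and C5 are the two methylene ends of partner A, and C9 and S8 are the two atoms of the thiocarbonyl group of partner B. The cyano group sits on C2, which is bonded to C5 and C7, and C9 carries a methyl group and a cyclopropyl group. Two bonds form, C1-C9 and C5-S8, and they close a ring of six atoms. C1-C7, C2-C5 and C9-S8 drop to single bonds, and C7-C2 rises to a double bond. Do the two new bonds form in one event or in sequence? How far has each come at the transition state? Which partner gives electrons, and what does it cost to bend each partner into shape?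

The transition state located is endo with respect to the cyclopropyl group, and its reacting atoms form a ring of six atoms. The optimised structure has 2.33 Å for C1-C9 and 2.44 Å for C5-S8 at the transition state. The path ends with C1-C9 at 1.55 Å at the product end of the path and C5-S8 at 1.84 Å. For the measure of bond change and of charge, the bond orders are of Wiberg's kind, in the IAO basis and the charges are IAO charges, at B3LYP-D3(BJ)/def2-SVP. C1-C9 stands at 32% of its change in bond order at the transition state, and C5-S8 stands at 39% of its change in bond order. On average the two forming bonds stand at 36% of their change in bond order, and this is an early transition state. The path runs in one stage, and along the path C5-S8 and C1-C9 change together. Among the bonds drawn double in the reactants, the structure has a bond order of 1.57 for C1-C7 at the transition state, a bond order of 1.45 for C2-C5 and a bond order of 1.43 for C9-S8. The bond that ends up double has a bond order of 1.27 for C7-C2.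

Which way do electrons go? On the orbital side, the gap from the HOMO of partner B to the LUMO of partner A at B3LYP-D3(BJ)/def2-SVP, 3.7 eV, is smaller than the gap from the HOMO of partner A to the LUMO of partner B at B3LYP-D3(BJ)/def2-SVP, 5.5 eV. On the side of the charges, partner A has given up 0.03 e of charge at the transition state, and partner B has taken up 0.03 e of charge at the transition state.

How high is the pass? For the energies that now come, unless something else is named, barriers are counted from the separated molecules and given in electronic energy, in the gas phase, at PBE0-D3(BJ)/def2-TZVP//B3LYP-D3(BJ)/def2-SVP. The calculation gives a barrier of 9.1 kcal/mol at PBE0-D3(BJ)/def2-TZVP//B3LYP-D3(BJ)/def2-SVP in the gas phase, in electronic energy, above the separated molecules. What does the bending cost each partner? In the computed breakdown, the electronic distortion energy of partner A at B3LYP-D3(BJ)/def2-SVP in the gas phase, 15.7 kcal/mol, is larger than that of partner B, 8.3 kcal/mol. The 15.7 kcal/mol of electronic energy to distort partner A, the 8.3 kcal/mol of electronic energy to distort partner B and the electronic interaction energy of -16.1 kcal/mol between them add up to the barrier of 7.9 kcal/mol in electronic energy above the separated molecules at B3LYP-D3(BJ)/def2-SVP in the gas phase. Where does the step end? Its end point comes with a -40.0 kcal/mol reaction energy at PBE0-D3(BJ)/def2-TZVP//B3LYP-D3(BJ)/def2-SVP in the gas phase, in electronic energy, between the separate, relaxed molecules of the two sides.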